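At the reactant end of the path, before any bond has started to change, there is one molecule: an aldehyde whose oxygen is bound to a borane. The step as drawn is `CC(C)(c1c(F)c(F)c(F)c(F)c1F)[CH:4]=[O+:2][BH3-:6]>>CC(C)(c1c(F)c(F)c(F)c(F)c1F)[CH2:4][O:2][BH2:6]`. The step drawn here, read from left to right, is a hydride shift from boron to carbon in the Lewis adduct of a borane and a carbonyl compound.

In the reactant, C4 is the carbonyl carbon, joined to O2 by a double bond. C4 carries one hydrogen of its own and one carbon substituent. That substituent is a quaternary carbon bearing two methyl groups and a pentafluorophenyl ring, so the carbon next to C4 has no hydrogen on it. The ring has six carbon atoms: one is joined to the quaternary carbon, and each of the other five carries a fluorine atom. O2 has two neighbours, C4 and B6, and is drawn with a formal positive charge. B6 is bonded to O2 and to three hydrogens, one of them the named H6, and is drawn with a formal negative charge. The two charges stand on adjacent atoms, and the molecule as a whole is neutral.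

Both ends of the step are single molecules, and no atom enters or leaves. C4 and B6 are both bonded to O2, so H6 passes between two neighbours of the same oxygen. The bond B6-H6 breaks. The new bond H6-C4 forms. C4-O2 drops to a single bond in the same step. C4 thereby goes from three neighbours to four: H6, the hydrogen it already carried, O2 and the quaternary carbon. It is now a methylene carbon. B6 keeps two hydrogens and stays bonded to O2, which in turn stays bonded to C4. The product is an alkoxyborane, drawn with no formal charges. The methyl groups, the quaternary carbon and the fluorinated ring are drawn the same at both ends, and none of their bonds stands among those that change.

A bond's progress is the share made of its change in Wiberg bond order from end to end of the path; the energies, electronic, in the gas phase, at B3LYP-D3(BJ)/def2-SVP, count from the minimum at the reactant end of the path. The barrier comes to 16.2 kcal/mol, the reaction energy to -37.2 kcal/mol. At the saddle point H6-C4 measures 2.04 Å (bond order 0.08) and B6-H6 measures 1.25 Å (bond order 0.85). The 85 steps of its class, computed alike, have a median of 10% for how far the two forming and breaking bonds have come at the saddle point, and eight of ten lie between 4% and 14%; here it is 9% on the mean: this step lies inside that span. Of these steps the half with a reaction energy of -37.5 kcal/mol or under has its saddle points at a median of 12%, the other half at 10%: 2 points apart, the more downhill half the further along, but step by step the tie is weak (a correlation of -0.16 between reaction energy and progress; short of -0.50): in this class the two halves do not part clearly; this step is of the less downhill half. Three classes, computed alike and ordered by their median reaction energies, each with that median and, behind it, the median of how far the bonds have come at its saddle points: this step's own class, 85 steps: -37.5 kcal/mol, 10%; 118 steps of the kind a six-electron ring closure of a dienylketene to a cyclohexa-2,4-dienone: -28.6 kcal/mol, 27%; 52 steps of the kind a 1,3-borotropic shift of an allylboron compound: +5.4 kcal/mol, 54%. In this step's class the bonds have come within 6 points of the class's median in eight of ten or more of the steps: so much to allow for on a next step of the class.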